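Start with the drawing, before anything moves: `CCCc1cccc(-[n:3]2[n:5][n:2][c:7](C)[n:4]2)c1>>CCCc1cccc([N-:3][N+:4]#[C:7]C)c1.[N:5]#[N:2]`. What sits on the reacting atoms? N3 carries a benzene ring with a propyl group in the meta position, C7 carries a methyl group, and N5 and N2 carry nothing at all. The ring has five atoms, four of them nitrogen. The step drawn here, read from left to right, is a loss of dinitrogen from a 2,5-disubstituted tetrazole to a nitrile imine. Two bonds break, C7-N2 and N3-N5, and N5 and N2 leave as dinitrogen.

What should that cost you? The forecaster reasoned that the delocalized electrons of the ring must be disrupted. Two sigma bonds should weaken at once. Neither the aryl group nor the methyl group should lower the barrier dramatically. And where should the step end? The forecaster thought dinitrogen a very stable product. The forecaster pictured the nitrile imine as a high-energy dipole with separated charges. It reasoned that the lost ring stabilization should outweigh the new triple bond and leave the step uphill.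

So what does the calculation say? What follows is electronic energy at ωB97M-V/def2-TZVP on geometries from B3LYP-D3(BJ)/def2-SVP in the gas phase wherever nothing else is named, with each barrier counted from the minimum at the reactant end of the path. For this saddle point you get a barrier in electronic energy above the minimum at the reactant end of the path at ωB97M-V/def2-TZVP//B3LYP-D3(BJ)/def2-SVP in the gas phase that comes to 47.2 kcal/mol. The blind forecast of 40.0 kcal/mol for the barrier in electronic energy above the minimum at the reactant end of the path at ωB97M-V/def2-TZVP//B3LYP-D3(BJ)/def2-SVP in the gas phase was 7.2 kcal/mol too low.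

Does one saddle point give one number at every level? Look at them side by side: keeping the structures of the saddle point and of the minima on both sides as B3LYP-D3(BJ)/def2-SVP gave them, the barrier in electronic energy above the minimum at the reactant end of the path in the gas phase is 39.5 kcal/mol at B3LYP-D3(BJ)/def2-SVP, 36.2 kcal/mol at B3LYP-D3(BJ)/def2-TZVP, 48.0 kcal/mol at PBE0-D3(BJ)/def2-SVP, 45.8 kcal/mol at PBE0-D3(BJ)/def2-TZVP and 47.2 kcal/mol at ωB97M-V/def2-TZVP. Now take each change in turn, counted against the level that supplied the geometry. With a change of basis set alone, going from B3LYP-D3(BJ)/def2-SVP to B3LYP-D3(BJ)/def2-TZVP//B3LYP-D3(BJ)/def2-SVP, in electronic energy in the gas phase, lowers the barrier, counted from the minimum at the reactant end of the path, by 3.3 kcal/mol. With a change of functional alone, going from B3LYP-D3(BJ)/def2-SVP to PBE0-D3(BJ)/def2-SVP//B3LYP-D3(BJ)/def2-SVP, in electronic energy in the gas phase, raises the barrier, counted from the minimum at the reactant end of the path, by 8.5 kcal/mol. With both changes at once, going from B3LYP-D3(BJ)/def2-SVP to PBE0-D3(BJ)/def2-TZVP//B3LYP-D3(BJ)/def2-SVP, in electronic energy in the gas phase, raises the barrier, counted from the minimum at the reactant end of the path, by 6.3 kcal/mol.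

Where does the step lead? The path ends with a reaction energy in electronic energy between the minima at the two ends of the path at ωB97M-V/def2-TZVP//B3LYP-D3(BJ)/def2-SVP in the gas phase that comes to 20.7 kcal/mol. It also shows a reaction energy in electronic energy between the minima at the two ends of the path at B3LYP-D3(BJ)/def2-SVP in the gas phase that comes to 18.7 kcal/mol. The blind forecast of 12.0 kcal/mol for the reaction energy in electronic energy between the minima at the two ends of the path at ωB97M-V/def2-TZVP//B3LYP-D3(BJ)/def2-SVP in the gas phase was 8.7 kcal/mol too low.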